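Look at the two dienes as drawn before you think about any energy. The methyl member is `C/[CH:4]=[C:7](/C)[CH:3]=[C:6](N)N`, the amino member `C/[C:7]([CH:3]=[C:6](N)N)=[CH:4]/N`. In both, the chain runs from C4 through C7 and C3 to C6. C6 bears two amino groups in both, and C7 bears a methyl group in both. What is changed? Only the group on C4: a methyl group in one, an amino group in the other. Where does that sit? On one of the two atoms joined by the new bond, for C6-C4 forms and closes a four-membered ring, giving `CC1=CC(N)(N)C1C` and `CC1=CC(N)(N)C1N`.

What would you expect from the structures alone? The forecaster reasoned that a nitrogen lone pair on C4 would feed into the diene from one end while the two amino groups on C6 would feed in from the other. It reasoned that this conjugation would stabilise the open chain and would be lost once C4 becomes a saturated ring carbon. The forecaster argued that joining two donor-bearing ends should add repulsion between filled orbitals in the forming bond. A methyl group was thought to do none of this, so the forecaster expected the methyl member to have the lower barrier.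

A word on conventions: unless something else is named, an energy here is an electronic energy at ωB97M-V/def2-TZVP on geometries from B3LYP-D3(BJ)/def2-SVP in the gas phase, and a barrier is counted from the minimum at the reactant end of the path. Now to which of the two barriers stands where: the blind forecast that the methyl member would have the lower barrier holds: the barrier in electronic energy above the minimum at the reactant end of the path at ωB97M-V/def2-TZVP//B3LYP-D3(BJ)/def2-SVP in the gas phase for the methyl member, 48.1 kcal/mol, is lower than that for the amino member, 53.3 kcal/mol. From one member to the other, the barrier in electronic energy above the minimum at the reactant end of the path at ωB97M-V/def2-TZVP//B3LYP-D3(BJ)/def2-SVP in the gas phase of the amino member lies 5.2 kcal/mol above that of the methyl member. The blind forecast of 4.0 kcal/mol for the gap by which the methyl member would lie below the other, both barriers taken in electronic energy above the minimum at the reactant end of the path at ωB97M-V/def2-TZVP//B3LYP-D3(BJ)/def2-SVP in the gas phase, came out 1.2 kcal/mol too small, which counts as a hit.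

Now look at each transition state, where the reacting atoms form a ring of four atoms. How far along the path does it sit? In the calculation, the transition state is central in both members. For what comes next you need one definition: by bond order is meant the Wiberg bond order in the IAO basis, by charge the IAO charge, at B3LYP-D3(BJ)/def2-SVP. Begin with the atom that carries the changed group: the charge on C4 at the transition state of the methyl member, -0.24 e, is more negative than that at the transition state of the amino member, -0.11 e. And its partner in the new bond? There the charge on C6 at the transition state of the methyl member, 0.26 e, is more positive than that at the transition state of the amino member, 0.23 e. Where does the step end? At the cyclobutene, the reaction energy in electronic energy between the minima at the two ends of the path at ωB97M-V/def2-TZVP//B3LYP-D3(BJ)/def2-SVP in the gas phase for the amino member, 15.8 kcal/mol, is higher than that for the methyl member, 13.8 kcal/mol. Finally, take the geometry's own method, where the methyl member has a barrier of 46.7 kcal/mol in electronic energy above the minimum at the reactant end of the path at B3LYP-D3(BJ)/def2-SVP in the gas phase for the methyl member. The amino member has a barrier of 51.4 kcal/mol in electronic energy above the minimum at the reactant end of the path at B3LYP-D3(BJ)/def2-SVP in the gas phase for the amino member.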